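One reaction, `COc1ccc([C:2]#[N+:1][O-:8])cc1.CO[C:6]#[CH:4]>>COc1ccc(-[c:2]2[n:1][o:8][cH:4][c:6]2OC)cc1`, has a 4-methoxyphenyl group on C2 of the nitrile oxide. The other, `C[Si](C)(C)[C:2]#[N+:1][O-:8].CO[C:6]#[CH:4]>>CO[c:6]1[c:2]([Si](C)(C)C)[n:1][o:8][cH:4]1`, has a trimethylsilyl group on that atom. Everything else is shared. In each nitrile oxide, C2 is triply bonded to N1, N1 carries a formal positive charge and O8 a formal negative one. The partner in both is `[CH:4]#[C:6]OC`, whose C6 bears the methoxy group and whose C4 bears a hydrogen. Two bonds form, C2-C6 and O8-C4. C2, N1, O8, C4 and C6 make up the five-membered ring of the drawn product. The position that varies is therefore on an atom that gains a bond.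

From these structures the forecaster reasoned that the aryl ring would be conjugated with the dipole. It reasoned that this conjugation would be partly lost on bending at C2. The forecaster expected the para methoxy group to raise the frontier orbitals of the dipole, and it judged this unhelpful toward an electron-rich alkyne. The trimethylsilyl group would have no such conjugation to lose, and silicon on C2 should let the dipole bend more easily. The forecaster concluded that the trimethylsilyl member would have the lower barrier, and it guessed a definite gap between the two.

Energies are given in electronic energy at ωB97M-V/def2-TZVP//B3LYP-D3(BJ)/def2-SVP in the gas phase and a barrier is counted from the separated molecules, unless something else is named. The blind forecast that the trimethylsilyl member would have the lower barrier does not hold: the barrier in electronic energy above the separated molecules at ωB97M-V/def2-TZVP//B3LYP-D3(BJ)/def2-SVP in the gas phase for the 4-methoxyphenyl member, 16.1 kcal/mol, is lower than that for the trimethylsilyl member, 19.6 kcal/mol. On the size of the gap, the blind forecast of 2.0 kcal/mol for the gap by which the trimethylsilyl member would lie below the other, both barriers taken in electronic energy above the separated molecules at ωB97M-V/def2-TZVP//B3LYP-D3(BJ)/def2-SVP in the gas phase, came out 5.5 kcal/mol too large. Taken from one member to the other, the barrier in electronic energy above the separated molecules at ωB97M-V/def2-TZVP//B3LYP-D3(BJ)/def2-SVP in the gas phase of the trimethylsilyl member lies 3.5 kcal/mol above that of the 4-methoxyphenyl member.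

The two transition states can now be read side by side, beginning at the atom that carries the changed group. The charges are IAO charges and the bond orders are of Wiberg's kind, in the IAO basis, at B3LYP-D3(BJ)/def2-SVP. At C2 itself, the charge on C2 at the transition state of the trimethylsilyl member, -0.26 e, is more negative than that at the transition state of the 4-methoxyphenyl member, 0.03 e. Beyond that atom stand the two forming bonds and the other reacting atoms. The two members are about the same in the mean share of their change in bond order that the two forming bonds have made, the charge on O8, the charge on C6, the charge on C4 and the synchronicity, all at the transition state. For the place of the saddle point along the path, the transition state is early in both members. At the end of the step, the reaction energy in electronic energy between the separate, relaxed molecules of the two sides at ωB97M-V/def2-TZVP//B3LYP-D3(BJ)/def2-SVP in the gas phase for the 4-methoxyphenyl member, -86.5 kcal/mol, is lower than that for the trimethylsilyl member, -73.4 kcal/mol. The comparison of barriers at the level of the geometries closes the account: the barrier in electronic energy above the separated molecules at B3LYP-D3(BJ)/def2-SVP in the gas phase for the 4-methoxyphenyl member, 11.7 kcal/mol, is lower than that for the trimethylsilyl member, 14.2 kcal/mol.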